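Note to self, start from the drawing: `C/[C:7](=[N:6]\C1CC1)[N-:3][N+:2]#[C:4]C(F)F>>C[c:7]1[n:6](C2CC2)[c:4](C(F)F)[n:2][n:3]1`. On the left, N6 carries the cyclopropyl group and is double-bonded to C7, which carries a methyl group. C4 carries the difluoromethyl group and is triple-bonded to N2. The link between these two ends runs through N3, which is bonded to both C7 and N2. The formal negative charge stands on N3, the formal positive charge on N2.

The step drawn here, read from left to right, is a ring closure of an N-imidoyl nitrile imine to a 4H-1,2,4-triazole.

On the right, `C[c:7]1[n:3][n:2][c:4](C(F)F)[n:6]1C1CC1` has a five-membered ring made of three nitrogens and two carbons, and it carries no formal charges. The methyl, cyclopropyl and difluoromethyl groups stay on the atoms that held them on the left. One bond forms as drawn, C4-N6, and none breaks. C4-N2 starts as a triple bond, C7-N6 as a double bond and N3-C7 as a single bond, and on the right each of them is a ring bond.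

Convention for what comes next: bond orders are Wiberg bond orders in the IAO basis and charges are IAO charges, at B3LYP-D3(BJ)/def2-SVP. How far apart are C4 and N6 at the saddle point? How much of their bond exists there? Do the drawn triple and double bonds give way while C4-N6 is still forming, or do they wait?

The optimised structure has a C4-N6 distance of 2.57 Å at the transition state, against a C4-N6 distance of 1.38 Å at the product end of the path. At the saddle point the calculation shows a bond order of 0.15 for C4-N6 at the transition state, and C4-N6 has covered 7% of the way to its product bond order. The bonds along the chain stand at a bond order of 2.12 for C4-N2, a bond order of 1.78 for C7-N6 and a bond order of 1.04 for N3-C7. Placing this point between the two ends, the saddle point is early, and the path has a single stage.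

Does charge shift on the two atoms that are joining? For the nitrile end, the calculation has a charge of -0.05 e on C4 at the reactant end of the path and a charge of -0.01 e on C4 at the transition state. For the other partner in the new bond, it has a charge of -0.32 e on N6 at the reactant end of the path and a charge of -0.29 e on N6 at the transition state.

Now, how high is the climb to the saddle point, and where does the step end? Energy convention: energies are given in electronic energy with zero-point energy at ωB97M-V/def2-TZVP//B3LYP-D3(BJ)/def2-SVP in the gas phase and a barrier is counted from the minimum at the reactant end of the path, unless something else is named. The climb comes out as a 2.8 kcal/mol barrier above the minimum at the reactant end of the path, in electronic energy with zero-point energy at ωB97M-V/def2-TZVP//B3LYP-D3(BJ)/def2-SVP in the gas phase. The step ends with a reaction energy of -64.2 kcal/mol between the minima at the two ends of the path, in electronic energy with zero-point energy at ωB97M-V/def2-TZVP//B3LYP-D3(BJ)/def2-SVP in the gas phase.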